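`CCC(=O)/[C:9](=[CH:4]/[CH:5]=[CH2:1])[CH:6]=[CH2:2]>>CCC(=O)[C:9]1=[CH:6][CH2:2][CH2:1][CH:5]=[CH:4]1`

`N#Cc1cccc(/[C:9](=[CH:4]/[CH:5]=[CH2:1])[CH:6]=[CH2:2])c1>>N#Cc1cccc([C:9]2=[CH:6][CH2:2][CH2:1][CH:5]=[CH:4]2)c1`

Each of the two reactions drawn here, read from left to right, is a 6 pi electrocyclic ring closure.

Same in both: an open-chain conjugated triene whose six reacting carbons run C1, C5, C4, C9, C6, C2, with double bonds drawn at C1-C5, C4-C9 and C6-C2 and a methylene at each end, C1 and C2. The two ends join: C1-C2 forms. Nothing breaks outright as drawn. C1-C5, C4-C9 and C6-C2 each drop to a single bond. C5-C4 and C9-C6 each rise to a double bond.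

The one change from member to member is the group on C9. In the propanoyl member it is a propanoyl group, bound through its carbonyl carbon, which makes the reactant a ketone. In the 3-cyanophenyl member it is a benzene ring bound through a ring carbon, with the cyano group meta to that attachment. C9 belongs to the reacting chain, on its central double bond, two bonds from C2 and three from C1, and each group sits directly on it. Each product is a cyclohexadiene: a six-membered ring with two double bonds joined by a single bond. Each group stays on C9 there.

Every barrier below is an electronic energy in the gas phase; no structure is optimised anew for either level: the geometries are those of B3LYP-D3(BJ)/def2-SVP; the zero of both barriers is the reactant at its lowest located minimum; gaps of 1.0 kcal/mol or less are left uncalled.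

At M06-2X/def2-TZVP the calculation gives 25.7 kcal/mol for the propanoyl member and 29.2 kcal/mol for the 3-cyanophenyl member; the gap is 3.5 kcal/mol, and the lower barrier is the propanoyl member's.

For the propanoyl member the barrier at ωB97M-V/def2-TZVP is 25.8 kcal/mol, for the 3-cyanophenyl member it is 29.2 kcal/mol; the gap is 3.4 kcal/mol, and the lower barrier is the propanoyl member's.

The barriers move by +0.1 kcal/mol for the propanoyl member and by 0.0 kcal/mol for the 3-cyanophenyl member between M06-2X/def2-TZVP and ωB97M-V/def2-TZVP; the 3-cyanophenyl member's barrier less the propanoyl member's makes a gap of +3.5 kcal/mol before the change and of +3.4 kcal/mol after, a move of 0.1 kcal/mol.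

Taking the counted pairs of the class together, 108 pairs of 88 reactions, a barrier's move has a median size of 0.2 kcal/mol, a gap's move one of 0.3 kcal/mol, and eight of ten gaps move by no more than 0.4 kcal/mol; among the 64 pairs with a called gap at M06-2X/def2-TZVP the order is the same at ωB97M-V/def2-TZVP for 50, the other way round for none and too close to call for 14; this pair is among those counted.

Turning to a further pair of the class, the gap at ωB97M-V/def2-TZVP is usually found within 0.4 kcal/mol of the gap at M06-2X/def2-TZVP; the barriers themselves move no further in this class: 0.2 kcal/mol in the median against 0.3 kcal/mol; how true either level is lies outside these numbers.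

For this pair the gap's move is 0.1 kcal/mol: within the 0.4 kcal/mol that covers eight cases of ten; and the order stands: the lower barrier is the propanoyl member's at M06-2X/def2-TZVP and at ωB97M-V/def2-TZVP.

How often such an estimate holds was counted on some computed cases of the class; for further cases it may hold less often.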